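At the reactant end of the path stand two partners with no bond between them. One is the azide `C=C[N:7]=[N+:3]=[N-:8]`, a chain of three nitrogens, N7, N3 and N8, with a vinyl group on N7. As drawn, N3 carries a formal plus charge and N8 a formal minus charge. The other is the alkyne `[CH:4]#[C:2]CCC(=O)OC`, with a triple bond between C2 and C4. C4 is the end of the molecule and bears a hydrogen; C2 bears a chain of two methylene groups that ends in a methyl ester. The whole change, with the reacting atoms labelled, is `C=C[N:7]=[N+:3]=[N-:8].COC(=O)CC[C:2]#[CH:4]>>C=C[n:7]1[n:3][n:8][cH:4][c:2]1CCC(=O)OC`. The step drawn here, read from left to right, is a 1,3-dipolar cycloaddition of an azide to an alkyne.

Reading the two sides of the drawing, two bonds form: N7-C2 and N8-C4. Nothing is lost from either partner, and every atom of both ends up in the product. That product is drawn as a five-membered ring holding three nitrogens in a row and two carbons, with no formal charges left. The vinyl group stays on N7 and the ester chain stays on C2, so these two groups end up on neighbouring ring atoms. The hydrogen stays on C4. The vinyl double bond and the ester carbonyl are drawn alike on both sides.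

Now for the numbers on this path. The setting, unless another is named: electronic energy, B3LYP-D3(BJ)/def2-SVP, the gas phase; a barrier is measured from the complex of the two partners. Bond orders are Wiberg bond orders in the IAO basis.

The atoms to watch are the two pairs in the new bonds, N7 with C2 and N8 with C4. Once 2% of the stretch of the path in which the bonds change lies behind, the electronic energy at B3LYP-D3(BJ)/def2-SVP in the gas phase has come to 12.6 kcal/mol above the complex of the two partners; N7-C2 measures 2.49 Å (bond order 0.07), N8-C4 measures 2.48 Å (0.08).

Where does the transition state lie on this stretch? The transition state is reached at 30% of the stretch of the path in which the bonds change. How high does it stand? The calculation finds a barrier in electronic energy above the complex of the two partners at B3LYP-D3(BJ)/def2-SVP in the gas phase that comes to 19.7 kcal/mol. Beside it stands a barrier in electronic energy above the complex of the two partners at ωB97M-V/def2-TZVP//B3LYP-D3(BJ)/def2-SVP in the gas phase that comes to 24.6 kcal/mol.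

How far have the two forming bonds got at the transition state? At the transition state the two forming bonds stand, on average, at 23% of their change in bond order; under 40% counts as early and over 60% as late, so it is early; the per cent of the stretch measures something else, the place on the way. Along the path the bonds change in one stage.

Back to N7-C2 and N8-C4. Once 52% of the stretch of the path in which the bonds change lies behind, the electronic energy at B3LYP-D3(BJ)/def2-SVP in the gas phase has come to 10.7 kcal/mol above the complex of the two partners; N7-C2 measures 2.03 Å (bond order 0.53), N8-C4 measures 1.82 Å (0.70).

The path goes on beyond the point at 52% of that stretch: the energy there is still 76.4 kcal/mol above the minimum at the product end of the path. The calculation gives a reaction energy in electronic energy between the minima at the two ends of the path at B3LYP-D3(BJ)/def2-SVP in the gas phase that comes to -65.7 kcal/mol.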